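Here is what the forecaster saw: `c1(ccc(cc1)-c1c[nH]c([c:2]([cH:9]1)[O:1][CH2:7][CH:3]=[CH2:8])=O)-c1nnn[nH]1>>n1nnc([nH]1)-c1ccc(C2[C@@H:9]([C:2](C(=O)NC=2)=[O:1])[CH2:8][CH:3]=[CH2:7])cc1`. The forecaster thought of what the ring would have to give up. This is the Claisen rearrangement of an allyl aryl ether.

What do the structures show? In the reactant O1 links ring carbon C2 to C7 of the allyl group. C3 is the middle carbon of that group and C8 is its terminal alkene carbon. C9 is the ring carbon beside C2, and it bears a hydrogen. The neighbour of C9 on its other side carries a benzene ring, which in turn carries the tetrazole. In the product C8-C9 is a new bond and C7-O1 is lost. C7 is now the terminal alkene carbon, and C2 carries O1 as a ketone oxygen beside the amide carbonyl.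

How high should the climb be? The forecaster reasoned that a benzene ring would resist this step because the ring would lose its special stabilisation. The pyridone ring was thought to hold less of that stabilisation, so less should be sacrificed. The forecaster mistook C9 for an electron-rich, enamine-like site conjugated with the ring nitrogen, whose lone pair in fact enriches C2 and the aryl-bearing carbon rather than C9. On the forecaster's view, both factors should lower the barrier somewhat.

What should work against them? The forecaster expected attack at C9 to disturb the conjugation of the neighbouring aryl group with the ring. The forecaster reasoned that the adjacent carbonyl dipoles of the product would repel, and that this would keep the driving force small. The remote tetrazole should do little. The forecaster concluded that the barrier would come out slightly below that of a simple aryl allyl ether.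

What should the transition state look like? The forecaster pictured a dissociative structure with a well-stretched carbon-oxygen bond. The forecaster reasoned that the ring would resist losing its stabilisation, so the forming C8-C9 bond should stay the longer of the two.

Now the calculation. The neural network potential OrbMol v2 produced both geometries and energies. The measure is gas-phase electronic energy, from the minimum at the start of the path.

How high is the climb? The calculation arrives at a barrier of 33.6 kcal/mol. The blind guess of 33.0 kcal/mol for the barrier was 0.6 kcal/mol too low. The overall step carries a reaction energy that comes to 1.1 kcal/mol between the path's two minima. The path began from one initial conformer.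

How far have the bonds come at the transition state? Bond orders are of Wiberg's kind, computed with GFN2-xTB. The saddle point shows a C8-C9 bond order of 0.33 at the transition state beside a C7-O1 bond order of 0.35. The ring side of this structure has a C2-C9 bond order of 1.30 and an O1-C2 bond order of 1.46. The allyl side has a C3-C7 bond order of 1.45 and a C8-C3 bond order of 1.49.

What of the lengths? The bond that breaks shows C7-O1 measuring 1.45 Å in the path's first minimum and C7-O1 at 2.02 Å at the saddle. The forecast of 2.15 Å for C7-O1 ended up 0.13 Å too long. The bond that forms comes in at C8-C9 at 1.55 Å at the product end and C8-C9 at 2.20 Å at the saddle. The forecast of 2.35 Å for C8-C9 lay 0.15 Å too long. The potential was trained to match ωB97M-V in def2-TZVPD. The energy of the saddle point was lowered by three tenths of a kcal/mol, to agree with DFT on like steps.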